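`CC(C)O[C:6]1=[C:9](C)[C@H:5]2CC[C@@H:3]1[C:1]2=[O:8]`

Notes to self on a bridged ketone that gives up its bridge. Read the structure atom by atom. C1 is the carbonyl carbon, double-bonded to O8, and its two other neighbours are C3 and C5. Those two are the bridgehead carbons, and each carries one hydrogen. C3 is bonded to C6, and C6 bears the isopropoxy group through its oxygen. C5 is bonded to C9, and C9 bears the methyl group. C6 and C9 share the double bond of the ring. On the other side, two methylene groups link C3 to C5. Leave C1 out of the count and C3, C6, C9, C5 and the two methylene carbons make up a six-membered ring, with C1 spanning it as a one-atom bridge.

The reaction as drawn: `CC(C)O[C:6]1=[C:9](C)[C@H:5]2CC[C@@H:3]1[C:1]2=[O:8]>>CC(C)O[C:6]1=[CH:3]CC[CH:5]=[C:9]1C.[C-:1]#[O+:8]`.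

The step drawn here, read from left to right, is a cheletropic loss of carbon monoxide from a cyclic ketone to a diene.

In the drawing, C3-C1 and C5-C1 break, so two bonds break and C1 leaves with O8 as carbon monoxide. The six-membered ring stays, now with no bridge. C3-C6 rises to a double bond, C9-C5 rises to a double bond, C1-O8 rises to a triple bond, and C6-C9 drops to a single bond. That places the isopropoxy group and the methyl group on the two inner carbons of the diene, C6 and C9, with C3 and C5 at its outer ends. The two bonds to watch along the path are C3-C1 and C5-C1.

Unless the sentence names something else, read every energy as electronic energy at B3LYP-D3(BJ)/def2-SVP in the gas phase and every barrier as measured from the minimum at the reactant end of the path. Bond orders are Wiberg bond orders in the IAO basis and charges are IAO charges.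

The atoms to look at are C1, C3 and C5: once 1% of the stretch of the path in which the bonds change lies behind, the electronic energy at B3LYP-D3(BJ)/def2-SVP in the gas phase has come to 10.6 kcal/mol above the minimum at the reactant end of the path; C3-C1 measures 1.61 Å (bond order 0.86), C5-C1 measures 1.62 Å (0.87).

How high is the barrier? In the calculation, the step has a barrier that comes to 34.2 kcal/mol above the minimum at the reactant end of the path, in electronic energy at B3LYP-D3(BJ)/def2-SVP in the gas phase. Beside it stands a barrier that comes to 38.2 kcal/mol above the minimum at the reactant end of the path, in electronic energy at ωB97M-V/def2-TZVP//B3LYP-D3(BJ)/def2-SVP in the gas phase.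

Where does the transition state lie? 45% of the stretch of the path in which the bonds change lies before the transition state. Early or late is judged here by the bond orders: on average the two breaking bonds have come 54% of their way at the transition state (early under 40%, late over 60%), which makes it central; the place on the way, in per cent of the stretch, is a second measure.

Do C3-C1 and C5-C1 change together or one after the other? Along the path C5-C1 and C3-C1 change together. C3-C1 has made half of its change by 44% of the stretch of the path in which the bonds change, and C5-C1 has made half of its change by 41% of that stretch.

Are the two equally far along at the transition state? At the transition state, C5-C1 and C3-C1 are about equally far along.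

Back to C1, C3 and C5: once 49% of the stretch of the path in which the bonds change lies behind, the electronic energy at B3LYP-D3(BJ)/def2-SVP in the gas phase has come to 34.0 kcal/mol above the minimum at the reactant end of the path; C3-C1 measures 2.08 Å (bond order 0.39), C5-C1 measures 2.13 Å (0.36).

The path goes on beyond the point at 49% of that stretch: the energy there is still 28.2 kcal/mol above the minimum at the product end of the path. The step has a reaction energy that comes to 5.8 kcal/mol between the minima at the two ends of the path, in electronic energy at B3LYP-D3(BJ)/def2-SVP in the gas phase.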